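On seeing `C=CC[N+:8](=[CH2:9])[O-:3].CO/[CH:7]=[CH:6]/C#N>>C=CC[N:8]1[CH2:9][C@@H:6](C#N)[C@H:7](OC)[O:3]1`, the forecaster thought first of a fairly reactive dipole, since its carbon end was unsubstituted and its nitrogen carried only an allyl group.

The step drawn here, read from left to right, is a 1,3-dipolar cycloaddition of a nitrone to an alkene.

Partner A is `C=CC[N+:8](=[CH2:9])[O-:3]`, which bears O3, N8 and C9, and partner B is `CO/[CH:7]=[CH:6]/C#N`, which bears C6 and C7.

Reading the drawing before anything else: in partner A, N8 sits between O3 and C9, joined to C9 by a double bond and to O3 by a single one, with the positive formal charge on N8 and the negative one on O3. C9 is a bare methylene end, and the allyl group hangs on N8. In partner B, C6 carries the cyano group and C7 carries the methoxy group, with a double bond between them. Two bonds form, C9-C6 and O3-C7. C9-N8 drops to a single bond, and so does C6-C7. The product holds a five-membered ring. Going round it: O3, N8, C9, C6, C7, and back to O3. The allyl group stays on N8, the cyano group on C6 and the methoxy group on C7.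

The forecaster reasoned that the cyano group would make the alkene of partner B electron-poor, while the methoxy group would push some density back in. It argued that a simple dipole and an activated alkene should add fast. That should mean an easy climb from the complex of the two partners, though the push-pull character of the alkene was expected to raise it. The forecaster pictured the saddle point around the middle of the path. Both forming bonds should then stand near typical partial-bond distances.

Now the calculation, and the saddle point comes first, with a single imaginary frequency of 406i cm-1. The path has a single stage.

The optimised geometry has C9-C6 measuring 2.16 Å at the transition state, then C9-C6 measuring 1.55 Å at the product end of the path. The blind forecast of 2.30 Å for C9-C6 at the transition state is 0.14 Å longer than the calculated value and counts as a hit.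

The other new bond shows O3-C7 measuring 2.02 Å, then O3-C7 measuring 1.41 Å at the product end of the path. The blind forecast of 2.18 Å for O3-C7 at the transition state is 0.16 Å longer than the calculated value.

How far have the bonds come? The bond orders are of Wiberg's kind, in the IAO basis and the charges are IAO charges, at B3LYP-D3(BJ)/def2-SVP. The bond order of C9-C6 at the transition state, 0.38, and that of O3-C7, 0.38, are about the same. The bonds already present in the partners carry a bond order of 1.40 for C9-N8 at the transition state, a bond order of 1.32 for C6-C7 and a bond order of 1.16 for N8-O3. C9-C6 stands at 39% of its change in bond order, and O3-C7 stands at 38% of its change in bond order. C9-C6 and O3-C7 are about equally far along at the transition state. On average the two forming bonds stand at 39% of their change in bond order at the transition state. The blind forecast that the transition state would be central does not hold: the saddle point is early.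

On the energy side, the setting, unless another is named: electronic energy, ωB97M-V/def2-TZVP//B3LYP-D3(BJ)/def2-SVP, the gas phase, with a barrier measured from the complex of the two partners.

Orbitals next. Partner A has the HOMO of partner A at -6.1 eV at B3LYP-D3(BJ)/def2-SVP and the LUMO of partner A at -0.7 eV at B3LYP-D3(BJ)/def2-SVP. Partner B has the HOMO of partner B at -6.8 eV at B3LYP-D3(BJ)/def2-SVP and the LUMO of partner B at -1.1 eV at B3LYP-D3(BJ)/def2-SVP. The gap from the HOMO of partner A to the LUMO of partner B at B3LYP-D3(BJ)/def2-SVP, 5.0 eV, is smaller than the gap from the HOMO of partner B to the LUMO of partner A at B3LYP-D3(BJ)/def2-SVP, 6.2 eV.

Then the cost of bending each partner. The electronic distortion energy of partner B at B3LYP-D3(BJ)/def2-SVP in the gas phase, 13.1 kcal/mol, is smaller than that of partner A, 16.2 kcal/mol. The counterpart to that cost is an electronic interaction energy of -27.8 kcal/mol between the two distorted partners at the transition state at B3LYP-D3(BJ)/def2-SVP in the gas phase.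

Over the whole step the calculation finds a -26.0 kcal/mol reaction energy at ωB97M-V/def2-TZVP//B3LYP-D3(BJ)/def2-SVP in the gas phase, in electronic energy, between the minima at the two ends of the path.

Last, the step has a 15.1 kcal/mol barrier at ωB97M-V/def2-TZVP//B3LYP-D3(BJ)/def2-SVP in the gas phase, in electronic energy, above the complex of the two partners. The blind forecast of 13.0 kcal/mol for the barrier in electronic energy above the complex of the two partners at ωB97M-V/def2-TZVP//B3LYP-D3(BJ)/def2-SVP in the gas phase lies 2.1 kcal/mol under the calculated value.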